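`CCOC(=O)C1(C)CC[C:6](=[O+:3][O-:2])CC1`

Notes on the reacting atoms. C6 is a ring carbon with a methylene group on each side and no hydrogen of its own. O3 is bonded to C6 by a drawn double bond and carries the formal plus charge. O2 is bonded to O3 alone, as the terminal oxygen, and carries the formal minus charge.

The step as drawn: `CCOC(=O)C1(C)CC[C:6](=[O+:3][O-:2])CC1>>CCOC(=O)C1(C)CC[C:6]2(CC1)[O:3][O:2]2`.

As drawn, from left to right, this step is a closure of a carbonyl oxide to a dioxirane.

The reactant is a six-membered carbocycle with the two oxygens on its C6 end. Three ring bonds away from C6 stands a ring carbon bearing a methyl group and an ethyl ester group, attached through the ester's carbonyl carbon. The product holds a three-membered ring of one carbon and two oxygens, spiro-joined to the carbocycle. C6-O2 forms, and that is the one new bond. C6-O3 drops to a single bond. No bond breaks as drawn. Both formal charges are gone on the product side. C6 is the spiro atom there, with four single bonds: two to its methylene neighbours and one to each oxygen. O2 now has two bonds, one to O3 and one to C6.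

All energies are electronic energies in the gas phase; reaction energies are differences between the reactant and the product, each at its lowest located minimum; both levels are run on one set of geometries, from B3LYP-D3(BJ)/def2-SVP.

For this step the calculation gives a reaction energy of -27.0 kcal/mol at M06-2X/def2-TZVP and of -25.6 kcal/mol at ωB97M-V/def2-TZVP; that is a shift of +1.4 kcal/mol.

Among the 32 steps counted for this class, the median shift is +1.3 kcal/mol, with eight of ten between +1.0 kcal/mol and +1.4 kcal/mol; this step, one of those counted, lies at the upper end of that span.

Given a further step of the class, the reaction energy at ωB97M-V/def2-TZVP is estimated as the one at M06-2X/def2-TZVP plus 1.3 kcal/mol; 0.3 kcal/mol is the margin, that span's farthest reach from its median; what the margin covers is the shift's spread among the counted steps, not the error of either level.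

Applied to this step, the rule turns -27.0 kcal/mol into -25.7 kcal/mol (plus 1.3 kcal/mol); at ωB97M-V/def2-TZVP the calculation gives -25.6 kcal/mol; the difference, 0.1 kcal/mol, is inside the margin; taken over unchanged, the value at M06-2X/def2-TZVP would lie 1.4 kcal/mol from the one at ωB97M-V/def2-TZVP.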